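`Brc1ccc(/[N:9]=[CH:6]/[CH:3]=[N+:5]=[N-:1])cc1`

A: Start with what is drawn. N9 carries a bromophenyl ring, with the bromine on the ring carbon opposite N9, and N9 is double-bonded to C6. C6 bears one hydrogen and a single bond to C3. C3 also bears one hydrogen and is double-bonded to N5, which carries the formal positive charge. N5 is double-bonded to N1, which carries the formal negative charge.

B: So we have a chain of five atoms, N9, C6, C3, N5 and N1, with the aryl group on one end and a bare nitrogen on the other. Write out the step.

A: Here it is, with labels: `Brc1ccc(/[N:9]=[CH:6]/[CH:3]=[N+:5]=[N-:1])cc1>>Brc1ccc(-[n:9]2[n:1][n:5][cH:3][cH:6]2)cc1`. As drawn, from left to right, this step is a ring closure of an alpha-diazoimine to a 1,2,3-triazole.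

B: Read the bonds off the drawings for me.

A: N9-N1 forms, and it is the one new bond. C6-C3 gains double-bond character, and N9-C6 and C3-N5 each drop to a single bond. C3 and C6 each keep their hydrogen, and no atom enters or leaves. The product has a five-membered ring with the bromophenyl group on a ring nitrogen, and the formal charges of N5 and N1 are gone from the drawing.

B: Then N9-N1 is the bond to follow along the path. State the terms for the energies and the bond orders.

A: Unless the sentence names something else, read every energy as electronic energy at B3LYP-D3(BJ)/def2-SVP in the gas phase and every barrier as measured from the minimum at the reactant end of the path. Bond orders are Wiberg bond orders in the IAO basis.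

B: How far apart are N9 and N1 on the climb?

A: At 25% of the stretch of the path in which the bonds change, the electronic energy at B3LYP-D3(BJ)/def2-SVP in the gas phase is 7.4 kcal/mol above the minimum at the reactant end of the path, with N9-N1 at 2.35 Å (bond order 0.26).

B: How high is the barrier?

A: The calculation gives a 7.5 kcal/mol barrier above the minimum at the reactant end of the path, in electronic energy at B3LYP-D3(BJ)/def2-SVP in the gas phase. Beside it stands a 9.7 kcal/mol barrier above the minimum at the reactant end of the path, in electronic energy at ωB97M-V/def2-TZVP//B3LYP-D3(BJ)/def2-SVP in the gas phase.

B: Where does the transition state lie?

A: The transition state comes at 31% of the stretch of the path in which the bonds change.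

B: And how far has the bond change come there?

A: Judged by how far the bond change has come at the transition state, 21% (under 40% early, over 60% late), the transition state is early; the per cent of the stretch says where it lies on the way, which is another measure. Along the path the bonds change in one stage.

B: What do N9 and N1 show toward the product side of the barrier?

A: At 75% of the stretch of the path in which the bonds change, the electronic energy at B3LYP-D3(BJ)/def2-SVP in the gas phase is 1.6 kcal/mol above the minimum at the reactant end of the path, with N9-N1 at 1.74 Å (bond order 0.80). The path goes on beyond the point at 75% of that stretch: the energy there is still 19.1 kcal/mol above the minimum at the product end of the path. The calculation finds a reaction energy of -17.5 kcal/mol between the minima at the two ends of the path, in electronic energy at B3LYP-D3(BJ)/def2-SVP in the gas phase.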